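What can be read off the structures as drawn? The reactant `N#[C:1][O:7]C[C:5](O)=[O:9]` has a cyano group whose carbon, C1, is bonded to the ether oxygen O7. O7 is bonded to a methylene carbon, and that carbon is bonded to the acid carbon C5. C5 bears a hydroxyl group and is drawn with a double bond to O9.

What does the product look like? In `N#[C:1][O:9][C:5]1(O)C[O:7]1` the cyano carbon sits on O9. O7, the methylene carbon and C5 make up a ring of three atoms, and C5 keeps its hydroxyl group.

Which bonds have to change between the two pictures? C5-O7 forms and closes the small ring. C1-O9 forms as well. O7-C1 breaks. C5-O9 drops to a single bond. The four reacting atoms C1, O7, C5 and O9 form a ring of four atoms at the transition state.

What would one expect from the structures alone? The forecaster reasoned that the cyano carbon is strongly electrophilic, so that O9 could begin to bond to it and push O7 off. It reasoned that the reactant is a stabilised acid and that the product, with its three-membered ring, should lie well above it. The forecaster concluded that the transition state should be late and the barrier very high. O7-C1 was therefore expected to be considerably stretched, and C1-O9 was expected to be approaching its final length. The forecaster thought that attack by O9 comes first, so the forming C1-O9 should have advanced further than the breaking O7-C1 has receded.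

How long are the three bonds at the saddle point? The calculation gives 2.05 Å for C5-O7 and 1.39 Å for C1-O9 and 1.98 Å for O7-C1 at the transition state. On the forming bond to the cyano carbon: the forecast of 1.75 Å for C1-O9 is 0.36 Å longer than the calculated value. On the breaking bond: the forecast of 2.05 Å for O7-C1 is 0.07 Å longer than the calculated value and counts as a hit.

How far has each bond changed? A word on the measures is needed here: the charges are IAO charges and the bond orders are of Wiberg's kind, in the IAO basis, at B3LYP-D3(BJ)/def2-SVP on the data set's geometries. On the cyano group's two oxygen partners: C1-O9 has made 79% of its change in bond order at the transition state, and O7-C1 has made 73% of its change in bond order. On these two bonds: the blind forecast that C1-O9 would be further along than O7-C1 at the transition state has the numbers leaning in its favour: they put C1-O9 ahead, though not by enough on every measure for a firm call.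

And the closure of the small ring? The calculation finds that C5-O7 has made 26% of its change in bond order at the transition state. C1-O9 is further along than C5-O7 at the transition state. The calculation also shows C5-O9 with a bond order of 1.20 at the transition state.

Where does the charge sit in this picture? The oxygen that gives up the cyano group carries a charge of -0.54 e on O7, and the carbon it is to bond to carries a charge of 0.56 e on C5.

Which side does the saddle point look like? Over the three bonds, the three forming and breaking bonds have made 59% of their change in bond order on average, and this is a central transition state.

How high is the barrier? For the energies, the level is B3LYP-D3/TZVP in the gas phase and the energies are given in electronic energy, unless something else is named; a barrier is counted from the reactant as the data set optimised it on its own. The energies are the RGD1 data set's own, at B3LYP-D3/TZVP; the set assigned the saddle point to this reaction with a trained classifier and reports no path followed from it at a DFT level; bond orders and charges are ours, at B3LYP-D3(BJ)/def2-SVP on the data set's geometries. The calculation gives a barrier in electronic energy at B3LYP-D3/TZVP in the gas phase (above the reactant as the data set optimised it on its own) that comes to 79.2 kcal/mol. On this height: the blind forecast of 58.0 kcal/mol for the barrier in electronic energy at B3LYP-D3/TZVP in the gas phase (above the reactant as the data set optimised it on its own) lies 21.2 kcal/mol under the calculated value.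

How do the two sides compare? The calculation gives a 36.7 kcal/mol reaction energy in electronic energy at B3LYP-D3/TZVP in the gas phase (between the molecules of the two sides, each as the data set optimised it on its own). For the way back, the calculation gives a reverse barrier in electronic energy at B3LYP-D3/TZVP in the gas phase (above the product as the data set optimised it on its own) that comes to 42.5 kcal/mol.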